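Take the two partners as they stand on the board: `CC(C)(C)/[C:6](C)=[S+:7]/[O-:8].CC(=O)[C:2]#[CH:9]>>CC(=O)[C:2]1=[CH:9][C@@:6](C)(C(C)(C)C)[S:7][O:8]1`. Start on the left. C6 carries a methyl group and a tert-butyl group and is doubly bonded to S7, and S7 holds O8. The other partner, `[CH:9]#[C:2]C(C)=O`, is a terminal alkyne: C9 carries a hydrogen, and C2 carries an acetyl group. So the two alkyne carbons differ, and you can tell them apart at a glance.

Which end of the alkyne meets which atom of the sulfine? The drawing tells you. On the right of the arrow, C6 is bonded to C9 and O8 is bonded to C2, and C2, C9, C6, S7 and O8 make up a ring of five atoms. Two bonds form, then: C6-C9 and O8-C2. C6-S7 drops to a single bond, and C9-C2 drops to a double bond. The acetyl group stays on C2, and the methyl and tert-butyl groups stay on C6.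

The step drawn here, read from left to right, is a 1,3-dipolar cycloaddition of a sulfine (a thiocarbonyl oxide) to an alkyne.

That leaves three things open for you. How high is the barrier? Where along the path does the transition state lie? And do the two new bonds change together, or one after the other?

You need two conventions to follow the path. Energies are given in electronic energy at B3LYP-D3(BJ)/def2-SVP in the gas phase, unless something else is named, and a barrier is counted from the complex of the two partners. Also, bond orders are Wiberg bond orders in the IAO basis.

Now walk along the stretch from the reactant end. Look at the two gaps that the ring has to close: at 1% of the stretch of the path in which the bonds change the electronic energy at B3LYP-D3(BJ)/def2-SVP in the gas phase is 12.5 kcal/mol above the complex of the two partners, with C6-C9 at 2.60 Å (bond order 0.06), O8-C2 at 2.66 Å (0.04).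

Next, go to the top of the pass. How high is it? The step has to cross a 21.1 kcal/mol barrier in electronic energy above the complex of the two partners at B3LYP-D3(BJ)/def2-SVP in the gas phase. Beside that figure stands a 27.8 kcal/mol barrier in electronic energy above the complex of the two partners at ωB97M-V/def2-TZVP//B3LYP-D3(BJ)/def2-SVP in the gas phase.

And where does that top lie on the stretch? The transition state lies at 35% of the stretch of the path in which the bonds change, and judged by how far the bond changes have come, the transition state is early.

Now to the question of the two new bonds. Do they move as a pair? Along the path C6-C9 changes before O8-C2. At the transition state, C6-C9 is further along than O8-C2. You can put a mark on the stretch for each of them. C6-C9 reaches half of its change at 41% of the stretch of the path in which the bonds change, and O8-C2 reaches half of its change at 62% of that stretch. How many stages does the path have, then? The path runs in one stage.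

Now take the same two distances once more, on the other side of the transition state, where you can look at the ring atoms again: at 98% of the stretch of the path in which the bonds change the electronic energy at B3LYP-D3(BJ)/def2-SVP in the gas phase is 30.5 kcal/mol below the complex of the two partners, with C6-C9 at 1.57 Å (bond order 0.97), O8-C2 at 1.43 Å (0.98). At 98% of that stretch the path is not yet at its end: the energy there lies 23.2 kcal/mol above the minimum at the product end of the path. The step has a -53.7 kcal/mol reaction energy in electronic energy between the minima at the two ends of the path at B3LYP-D3(BJ)/def2-SVP in the gas phase. Oxidised sulfur needs a larger basis than def2-SVP. B3LYP-D3(BJ)/def2-SVP puts this step's reaction energy too low: on the same geometries ωB97M-V/def2-TZVP gives -45.8 kcal/mol.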